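The azide `COC[N:4]=[N+:3]=[N-:1]` is common to both reactions: N4 carries a methoxymethyl group, and the end nitrogen N1 carries no group. The alkyne of the methoxymethyl member is `[CH:9]#[C:8]CCOC`, and that of the trifluoromethoxy member is `[CH:9]#[C:8]COC(F)(F)F`. In both alkynes C9 is the terminal carbon with its hydrogen. The other alkyne carbon, C8, bears the group that changes: a two-carbon chain ending in a methyl ether in the methoxymethyl member, a single methylene holding a trifluoromethoxy group in the trifluoromethoxy member. The change therefore sits on an atom that forms a new bond.

Drawn out, the methoxymethyl member runs `COC[N:4]=[N+:3]=[N-:1].COCC[C:8]#[CH:9]>>COCC[c:8]1[n:4](COC)[n:3][n:1][cH:9]1`, and the trifluoromethoxy member runs `COC[N:4]=[N+:3]=[N-:1].FC(F)(F)OC[C:8]#[CH:9]>>COC[n:4]1[n:3][n:1][cH:9][c:8]1COC(F)(F)F`. Two bonds form, N4-C8 and N1-C9. Each product has a ring of five atoms.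

What should this change do to the barrier? The forecaster mistook N1 for the nucleophilic end of the azide, which is in fact the substituted nitrogen, N4. It reasoned that a group pulling electron density out of the alkyne would strengthen the interaction with the azide's filled orbital. The forecaster judged the chain of the methoxymethyl member to be close to neutral. It expected the trifluoromethoxy group to pull strongly on the triple bond through its one methylene. The forecaster expected the trifluoromethoxy member to have the lower barrier. It guessed a figure for the gap as well.

The setting, unless another is named: electronic energy, ωB97M-V/def2-TZVP//B3LYP-D3(BJ)/def2-SVP, the gas phase, with a barrier measured from the complex of the two partners. The blind forecast that the trifluoromethoxy member would have the lower barrier holds: the barrier in electronic energy above the complex of the two partners at ωB97M-V/def2-TZVP//B3LYP-D3(BJ)/def2-SVP in the gas phase for the trifluoromethoxy member, 22.5 kcal/mol, is lower than that for the methoxymethyl member, 25.0 kcal/mol. As to size, the blind forecast of 1.5 kcal/mol for the gap by which the trifluoromethoxy member would lie below the other, both barriers taken in electronic energy above the complex of the two partners at ωB97M-V/def2-TZVP//B3LYP-D3(BJ)/def2-SVP in the gas phase, came out 1.0 kcal/mol too small, which counts as a hit. In the calculation, the barrier in electronic energy above the complex of the two partners at ωB97M-V/def2-TZVP//B3LYP-D3(BJ)/def2-SVP in the gas phase of the methoxymethyl member lies 2.5 kcal/mol above that of the trifluoromethoxy member.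

How long is N4-C8, the bond that forms at the atom carrying the change? The methoxymethyl member shows an N4-C8 distance of 2.23 Å at the transition state of the methoxymethyl member, and the trifluoromethoxy member shows an N4-C8 distance of 2.20 Å at the transition state of the trifluoromethoxy member.

The other new bond is N1-C9, at the end of the azide. Set against N4-C8 in each member, N4-C8 at the transition state of the methoxymethyl member, 2.23 Å, is longer than N1-C9, 2.11 Å, and N4-C8 at the transition state of the trifluoromethoxy member, 2.20 Å, is longer than N1-C9, 2.13 Å.

How far have the two bonds come? Here the bond orders are of Wiberg's kind, in the IAO basis, at B3LYP-D3(BJ)/def2-SVP. The two members are about the same in the N1-C9 distance, the share of its change in bond order that N4-C8 has made and the share of its change in bond order that N1-C9 has made, all at the transition state. Bond by bond, N1-C9 and N4-C8 are about equally far along at the transition state of the trifluoromethoxy member. Placed on the path, the transition state is early in both members.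

Where does the step end? The reaction energy in electronic energy between the minima at the two ends of the path at ωB97M-V/def2-TZVP//B3LYP-D3(BJ)/def2-SVP in the gas phase for the trifluoromethoxy member, -68.4 kcal/mol, is lower than that for the methoxymethyl member, -66.0 kcal/mol.

One further pair of barriers comes from the method that gave the geometries. The methoxymethyl member has a barrier for the methoxymethyl member of 21.4 kcal/mol in electronic energy above the complex of the two partners at B3LYP-D3(BJ)/def2-SVP in the gas phase. The trifluoromethoxy member has a barrier for the trifluoromethoxy member of 17.8 kcal/mol in electronic energy above the complex of the two partners at B3LYP-D3(BJ)/def2-SVP in the gas phase.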